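`FC(F)(F)[C:5]([CH:9]=[CH2:8])=[CH2:3].C[C:1](C)=[CH:4][N+](=O)[O-]`

I start with what is drawn. C5 carries the trifluoromethyl group and stands between the methylene end C3 and the CH carbon C9, and C9 is double bonded to the methylene end C8. In the other molecule, C1 carries two methyl groups, and C4 carries the nitro group and one hydrogen. I write the step down: `FC(F)(F)[C:5]([CH:9]=[CH2:8])=[CH2:3].C[C:1](C)=[CH:4][N+](=O)[O-]>>C[C:1]1(C)[CH2:8][CH:9]=[C:5](C(F)(F)F)[CH2:3][C@@H:4]1[N+](=O)[O-]`. The step drawn here, read from left to right, is a Diels-Alder reaction. Two bonds form, C8-C1 and C3-C4. C9-C5 rises to a double bond. C8-C9, C5-C3 and C1-C4 each drop to a single bond. The product ring has six carbons. The transition state I follow is the exo one.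

What should the barrier be? The forecaster reasoned that the trifluoromethyl group made the diene electron-poor. It reasoned that the nitro group made the dienophile electron-poor too. Two such partners should pair badly, so the forecaster expected only a weak electronic push toward a low barrier. And the reaction energy? The forecaster reasoned that two pi bonds became two sigma bonds. It expected some cost from lost conjugation at the nitro-bearing double bond. The new quaternary centre at C1 should add a further cost, while the two methyl groups should favour ring closure. On balance the forecaster expected a net release of energy.

Now I need numbers. For all that comes, unless the sentence names something else, read every energy as electronic energy at ωB97M-V/def2-TZVP on geometries from B3LYP-D3(BJ)/def2-SVP in the gas phase and every barrier as measured from the separated molecules. I begin with the bare saddle point and write down a barrier of 18.9 kcal/mol at ωB97M-V/def2-TZVP//B3LYP-D3(BJ)/def2-SVP in the gas phase, in electronic energy, above the separated molecules. The blind forecast of 22.0 kcal/mol for the barrier in electronic energy above the separated molecules at ωB97M-V/def2-TZVP//B3LYP-D3(BJ)/def2-SVP in the gas phase was 3.1 kcal/mol too high.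

That number has no vibrations in it. Zero-point energy is the vibrational energy that a molecule keeps even at absolute zero. With that term included, I get a barrier of 20.7 kcal/mol at ωB97M-V/def2-TZVP//B3LYP-D3(BJ)/def2-SVP in the gas phase, in electronic energy with zero-point energy, above the separated molecules. Enthalpy is the next kind, and it brings a barrier of 19.9 kcal/mol at ωB97M-V/def2-TZVP//B3LYP-D3(BJ)/def2-SVP in the gas phase, in enthalpy, above the separated molecules. I go on to free energy and note a barrier of 34.7 kcal/mol at ωB97M-V/def2-TZVP//B3LYP-D3(BJ)/def2-SVP in the gas phase, in free energy (harmonic, 1 atm), above the separated molecules. The low modes come next, where I note a barrier of 35.2 kcal/mol at ωB97M-V/def2-TZVP//B3LYP-D3(BJ)/def2-SVP in the gas phase, in free energy (low modes after Grimme, 1 atm), above the separated molecules. Then I turn to the standard state. The harmonic treatment there comes to a barrier of 32.8 kcal/mol at ωB97M-V/def2-TZVP//B3LYP-D3(BJ)/def2-SVP in the gas phase, in free energy (harmonic, 1 M), above the separated molecules. With the low modes treated as well, I settle on a barrier of 33.3 kcal/mol at ωB97M-V/def2-TZVP//B3LYP-D3(BJ)/def2-SVP in the gas phase, in free energy (low modes after Grimme, 1 M), above the separated molecules.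

Now to where the step leads. The path ends at a reaction energy of -44.0 kcal/mol at ωB97M-V/def2-TZVP//B3LYP-D3(BJ)/def2-SVP in the gas phase, in electronic energy, between the minima at the two ends of the path. The geometry level gives a reaction energy of -39.7 kcal/mol at B3LYP-D3(BJ)/def2-SVP in the gas phase, in electronic energy, between the minima at the two ends of the path. The relaxed molecules show a reaction energy of -50.7 kcal/mol at ωB97M-V/def2-TZVP//B3LYP-D3(BJ)/def2-SVP in the gas phase, in electronic energy, between the separate, relaxed molecules of the two sides. Concerning that last quantity, the blind forecast of -32.0 kcal/mol for the reaction energy in electronic energy between the separate, relaxed molecules of the two sides at ωB97M-V/def2-TZVP//B3LYP-D3(BJ)/def2-SVP in the gas phase was 18.7 kcal/mol too high.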